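`CC(=O)c1ccc2c(c1)[C:4](=[O:5])C1(CC1)O2.[IrH+:3]<-1<-2<-3<-4<-5([O:7]CC[NH:6]5C)<-[c]5([c]4([c]1([c]3([c-]25C)C)C)C)C`

The organic partner is a ketone whose carbonyl carbon C4 is bound within a five-membered ring. C4 is bonded to a carbon of a fused benzene ring and to a carbon shared with a cyclopropane ring, and that shared carbon is bonded to the ring oxygen, which leads back to the benzene ring. An acetyl group on the benzene ring holds a second carbonyl. The ketone shares no bond with the iridium complex drawn beside it: `CC(=O)c1ccc2c(c1)[C:4](=[O:5])C1(CC1)O2.[IrH+:3]<-1<-2<-3<-4<-5([O:7]CC[NH:6]5C)<-[c]5([c]4([c]1([c]3([c-]25C)C)C)C)C>>CC(=O)c1ccc2c(c1)[C@H:4]([OH:5])C1(CC1)O2.[Ir+:3]<-1<-2<-3<-45(<-[c]6([c]4(C)[c]3([c]1(C)[c-]62C)C)C)[O:7]CC[N:6]5C`. OrbMol v2 (a neural network potential) provided energies and coordinates. At the start Ir3 bears pentamethylcyclopentadienyl and an amino alkoxide. The ring on the metal has five carbons, each with a methyl group. The other ligand joins O7 and N6 through a chain of two methylene groups, and with Ir3 this chain closes a five-membered ring; N6 also bears a methyl group. What happens here is the reduction of a carbonyl group by an iridium hydride and the amine bound beside it. As drawn, C4-H3 and O5-H6 form while Ir3-H3 and N6-H6 break. In the product C4 carries a hydroxyl group and is a stereocentre, while the acetyl group stays unchanged and N6 keeps its methyl group and its chain. The whole is neutral, as the charges drawn on the metal and on its ring cancel. At the start and at the end the two drawn molecules form a single complex.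

The drawing leaves several matters open. Does H3 arrive at C4 before H6 has left N6? How firmly does the metal hold H3 at the top of the climb? Along what line does each hydrogen travel between its partners? How does C4-O5 respond as the hydrogens arrive? What becomes of the bonds from Ir3 to N6 and O7 once the metal has lost its hydride and the amine its proton?

In the first minimum Ir3-H3 is 1.60 Å, at the transition state 1.97 Å, and C4-H3 passes from 1.21 Å at the saddle to 1.10 Å in the second minimum. At the transition state the hydride lies nearer to carbon than to the metal but still bridges both, and the proton is on the move. N6-H6 moves from 1.02 Å in the first minimum to 1.12 Å at the saddle point, and in the second minimum O5-H6 stands at 0.98 Å. The saddle-point length of O5-H6 is left out, as the method fixes it less well. The angle Ir3-H3-C4 is 153° at the saddle point, and at the transition state the angle N6-H6-O5 comes to 169°. In the first minimum O5-C4 is 1.22 Å, at the transition state 1.32 Å, in the second minimum 1.40 Å. Ir3-N6 reads 2.11 Å in the transition structure, against 2.16 Å in the first minimum and 1.96 Å in the second minimum, and Ir3-O7 goes from 2.07 Å in the first minimum to 2.00 Å at the transition state and to 1.97 Å in the second minimum.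

OrbMol v2 was fitted to ωB97M-V/def2-TZVPD, and a small network taught at this level on similar steps corrected the electronic energies. The electronic energies include no zero-point energy, and a hydrogen moves in this step. Barriers are counted from the starting form, in gas-phase electronic energy. The step demands a climb of 19.0 kcal/mol to the saddle point. Just one starting conformer and arrangement of the partners was followed. The step ends 5.1 kcal/mol above its start.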